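The step in question is `C[C:7](N)(/[N:6]=[N:8]/N)[CH:9](C)[CH3:3]>>C/[C:7](N)=[N:6]/[NH:8]N.C[CH:9]=[CH2:3]`. The forecaster pictured a retro-ene fragmentation in one cyclic array of six atoms.

What does the drawing itself fix? C7 carries a methyl group, an amino group, N6 and C9. C9 carries a methyl group and C3, and C3 is the methyl carbon that holds H3. N8 is the azo nitrogen that bears the terminal amino nitrogen. The ring runs through C3, H3, N8, N6, C7 and C9. N8-H3 forms, while C3-H3 and C7-C9 break. C9-C3 rises to a double bond, C7-N6 rises to a double bond, and N6-N8 drops to a single bond.

What would such a step cost? The forecaster reasoned that the amino group on C7 would stabilise the developing carbon-nitrogen double bond. It reasoned that N8 would be a reasonably basic acceptor for the migrating hydrogen. It thought the nitrogen-nitrogen pi bond weak. The forecaster expected the breaking of a carbon-carbon and a carbon-hydrogen bond in one step to cost energy all the same. The forecaster concluded with one figure for the barrier.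

And the geometry at the top of the climb? The forecaster expected C3-H3 to be stretched and C7-C9 to be extended, each to a length of its own. Both changes should stand near their midpoints, and the forecaster concluded that the transition state would be central.

Each of these claims needs its number, and the geometry comes to hand sooner than the energy. How far has the hydrogen moved from its carbon? The optimised structures have a C3-H3 distance of 1.10 Å at the reactant end of the path and a C3-H3 distance of 1.29 Å at the transition state. The forecast of 1.35 Å for C3-H3 is 0.06 Å longer than the calculated value and counts as a hit.

What about the carbon-carbon bond that has to go? In the calculation there is a C7-C9 distance of 1.56 Å at the reactant end of the path and a C7-C9 distance of 2.57 Å at the transition state. The forecast of 2.10 Å for C7-C9 is 0.47 Å shorter than the calculated value.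

Where, then, does the hydrogen stand relative to its new partner? The path has an N8-H3 distance of 1.40 Å and an N8-H3 distance of 1.03 Å at the product end of the path.

Distances of different bonds are hard to compare, so how far has each change really come? A common measure is needed. The bond orders are of Wiberg's kind, in the IAO basis and the charges are IAO charges, at B3LYP-D3(BJ)/def2-SVP. The bond order of C7-C9 at the transition state, 0.21, is smaller than that of C3-H3, 0.53. The new bond to hydrogen stands with a bond order of 0.38 for N8-H3 at the transition state. The three bonds of the ring that change in order carry a bond order of 1.39 for C9-C3, a bond order of 1.46 for C7-N6 and a bond order of 1.27 for N6-N8.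

Expressed as progress, N8-H3 stands at 43% of its change in bond order, and C3-H3 stands at 45% of its change in bond order. C7-C9 stands at 78% of its change in bond order. That is further along than the forecaster expected in placing this change near its midpoint. On average the three forming and breaking bonds stand at 55% of their change in bond order, with a synchronicity of 0.80 at the transition state. The blind forecast that the transition state would be central holds: the transition state is central.

Is there a sequence inside this one event? The path has a single stage. C7-C9 is further along than N8-H3 at the transition state, and along the path C3-H3 lags behind C7-C9.

That leaves the energy, and a convention has to be fixed before any figure can mean anything. Unless something else is named, an energy here is an electronic energy at ωB97M-V/def2-TZVP on geometries from B3LYP-D3(BJ)/def2-SVP in the gas phase, and a barrier is counted from the minimum at the reactant end of the path. What does the whole step cost between its ends? The answer is a 27.6 kcal/mol reaction energy in electronic energy between the minima at the two ends of the path at ωB97M-V/def2-TZVP//B3LYP-D3(BJ)/def2-SVP in the gas phase.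

And how high is the climb itself? On the geometries optimised at B3LYP-D3(BJ)/def2-SVP, the saddle point's and those of the minima on both sides, the barrier in electronic energy above the minimum at the reactant end of the path in the gas phase comes to 52.0 kcal/mol at B3LYP-D3(BJ)/def2-SVP, 60.0 kcal/mol at M06-2X/def2-TZVP and 62.5 kcal/mol at ωB97M-V/def2-TZVP. The blind forecast of 37.0 kcal/mol for the barrier in electronic energy above the minimum at the reactant end of the path at ωB97M-V/def2-TZVP//B3LYP-D3(BJ)/def2-SVP in the gas phase lies 25.5 kcal/mol under the calculated value.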